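How high is the barrier when an aryl azide adds across cyclopropene, and how far does that figure differ from one surrounding to another?

The ring of atoms in which the bonds change is the place to start, and the reaction as drawn holds all of it: `Clc1cccc([N:5]=[N+:4]=[N-:9])c1.C1[CH:7]=[CH:6]1>>Clc1cccc([N:5]2[N:4]=[N:9][C@H:6]3C[C@@H:7]23)c1`. On the left stand two molecules. The azide carries three nitrogens in a row: N5 is joined to the aromatic ring, N4 stands in the middle with a formal positive charge, and N9 is the end atom with a formal negative charge. A chlorine sits on the aromatic ring, meta to the carbon that bears N5. Cyclopropene is a three-membered ring of carbons, with a double bond C7-C6 and a methylene carbon joined to both of these atoms.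

Now walk round the atoms that take part: N5, N4, N9, C6, C7, and back to N5. At the transition state these reacting atoms form a ring of five atoms. The two chain ends of the azide are the atoms that take up new partners: N5 bonds to C7, and N9 bonds to C6.

Read the right-hand side next. The product is one bicyclic molecule, and every atom from the left is still there. The three nitrogens with C6 and C7 now make up a triazoline ring, which shares C6-C7 with the three-membered carbon ring. N5 keeps its aromatic ring, N4 and N9 are drawn with a double bond between them, and no formal charge remains. C6 and C7 each keep one hydrogen, and the methylene carbon stays bonded to both.

What remains is the height of this step.

Each number in a solvent rests on single points at the gas-phase geometries, in electronic energy at B3LYP-D3(BJ)/def2-SVP, and is set against the gas phase; the barrier is counted from the complex of the two partners; up to 0.5 kcal/mol counts as about the same. The calculation finds a barrier of 14.4 kcal/mol in the gas phase for this step. Acetonitrile raises the barrier by 0.1 kcal/mol in the conductor-like model and lowers it by 1.0 kcal/mol in SMD: the first counts as about the same as in the gas phase. Toluene raises the barrier by 0.1 kcal/mol in the conductor-like model and lowers it by 1.3 kcal/mol in SMD: the first counts as about the same as in the gas phase. Between the two solvents in the conductor-like model the barrier differs by 0.0 kcal/mol, which counts as about the same. By charge is meant the IAO charge. The labelled atoms are, as drawn, the three azide nitrogens N5, N4 and N9 and the alkene carbons C6 and C7; at them N5-C7 and N9-C6 form, N5-N4 drops to a single bond and C7-C6 drops to a single bond. Signs aside, the labelled atoms bear 0.21 e less charge at the transition state than at the reactant end of the path. In every 100 steps computed alike whose labelled atoms bear over 0.10 e less charge, signs aside, at the transition state, acetonitrile in the conductor-like model lowers the barrier in 31, raises it in 33 and leaves it about the same in 36: this step belongs to the 36 with about the same barrier; in SMD acetonitrile lowers this step's barrier.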